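Look at what sits around the reacting atoms in `C[S@:6](=[O:4])[C:5](C)([CH3:1])Cc1c(F)c(F)c(F)c(F)c1F`. The sulfur S6 carries a methyl group and the oxygen O4, and it is bonded to C5. C5 has no hydrogen: besides S6 it bears a plain methyl group, the methyl carbon C1 and a methylene that leads to the ring. The whole change as drawn is `C[S@:6](=[O:4])[C:5](C)(Cc1c(F)c(F)c(F)c(F)c1F)[CH3:1]>>C[S:6][OH:4].C[C:5](Cc1c(F)c(F)c(F)c(F)c1F)=[CH2:1]`. H1 moves from C1 to O4, so H1-C1 breaks and H1-O4 forms. C5-S6 breaks as well, C1-C5 rises to a double bond, and S6-O4 drops to a single bond.

The one thing changed is the ring on that methylene: pentafluorophenyl in one member, 2-furyl in the other, `C[S@@:6](=[O:4])[C:5](C)([CH3:1])Cc1ccco1`. That ring stands one methylene away from C5 and holds none of the reacting atoms.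

The forecaster reasoned that the ring could act only through induction and through space. The forecaster reasoned that the pentafluorophenyl ring would pull density away from C5 and the sulfinyl group, and that this would destabilize the polarized transition state. The forecaster expected the 2-furyl ring to pull far less. The forecaster pictured the pentafluorophenyl ring folding back onto the sulfinyl oxygen in the reactant, and it expected that contact to be partly undone on the way to the cyclic geometry. The forecaster concluded that the 2-furyl member should have the lower barrier, and it guessed a figure for the gap.

The setting, unless another is named: electronic energy, ωB97M-V/def2-TZVP//B3LYP-D3(BJ)/def2-SVP, the gas phase, with a barrier measured from the reactant at its lowest located minimum. Now the two barriers. The blind forecast that the 2-furyl member would have the lower barrier does not hold: the barrier in electronic energy above the reactant at its lowest located minimum at ωB97M-V/def2-TZVP//B3LYP-D3(BJ)/def2-SVP in the gas phase for the pentafluorophenyl member, 35.4 kcal/mol, is lower than that for the 2-furyl member, 36.5 kcal/mol. On the size of the gap, the blind forecast of 1.5 kcal/mol for the gap by which the 2-furyl member would lie below the other, both barriers taken in electronic energy above the reactant at its lowest located minimum at ωB97M-V/def2-TZVP//B3LYP-D3(BJ)/def2-SVP in the gas phase, came out 2.6 kcal/mol too large. In the calculation, the barrier in electronic energy above the reactant at its lowest located minimum at ωB97M-V/def2-TZVP//B3LYP-D3(BJ)/def2-SVP in the gas phase of the 2-furyl member lies 1.1 kcal/mol above that of the pentafluorophenyl member.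

Now the transition states, from the bonds at C5 out to H1. Bond orders are Wiberg bond orders in the IAO basis and charges are IAO charges, at B3LYP-D3(BJ)/def2-SVP. The two members are about the same in the share of its change in bond order that H1-O4 has made, the share of its change in bond order that H1-C1 has made, the share of its change in bond order that C5-S6 has made, the charge on H1, the charge on C1, the charge on C5, the charge on S6 and the charge on O4, all at the transition state. For H1 itself, H1-C1 and H1-O4 are about equally far along at the transition state of the pentafluorophenyl member, and at the transition state of the 2-furyl member, H1-C1 and H1-O4 are about equally far along. Along the path, the transition state is central in both members.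

At the end of the step stand `CSO` and the alkene `C=C(C)Cc1c(F)c(F)c(F)c(F)c1F`, or its 2-furyl counterpart `C=C(C)Cc1ccco1`. The reaction energy in electronic energy between the separate, relaxed molecules of the two sides at ωB97M-V/def2-TZVP//B3LYP-D3(BJ)/def2-SVP in the gas phase for the pentafluorophenyl member, 18.6 kcal/mol, and that for the 2-furyl member, 19.5 kcal/mol, are about the same. For comparison, the barrier in electronic energy above the reactant at its lowest located minimum at B3LYP-D3(BJ)/def2-SVP in the gas phase for the pentafluorophenyl member, 23.1 kcal/mol, is lower than that for the 2-furyl member, 24.6 kcal/mol.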